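The two partners are `C[CH:9]=[C:8]=O` and `C[C:3]1=[CH:4]C1`. In the first, C9 carries a methyl group and a hydrogen, and its neighbour C8 is doubly bonded to oxygen. In the second, C3 and C4 are the doubly bonded pair of a three-membered ring; C3 bears a methyl group and C4 a hydrogen. As drawn, C9-C3 forms and C8-C4 forms, while C9-C8 drops to a single bond and C4-C3 drops to a single bond. The product `C[C@H]1C(=O)[C@H]2C[C@]21C` has a four-membered ring with a carbonyl group, fused to the three-membered ring.

From the structures alone, the forecaster reasoned that C8 would be the site attacked by the alkene. It reasoned that C4 would be the easier carbon to reach, and that positive character on C3 would be stabilised by the methyl group there. The forecaster thought that the double bond in the small ring would lie unusually high in energy, so that the barrier should fall below that of an ordinary alkene. The methyl group on C9 was expected to slow the reaction only slightly. For the reaction energy, the forecaster argued that two sigma bonds would replace two pi bonds, and that turning the ring double bond into a single bond should release further energy.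

A convention is needed before any energy is quoted: what follows is electronic energy at ωB97M-V/def2-TZVP on geometries from B3LYP-D3(BJ)/def2-SVP in the gas phase wherever nothing else is named, with each barrier counted from the separated molecules. For this saddle point the calculation gives a barrier of 16.0 kcal/mol in electronic energy above the separated molecules at ωB97M-V/def2-TZVP//B3LYP-D3(BJ)/def2-SVP in the gas phase. The blind forecast of 16.0 kcal/mol for the barrier in electronic energy above the separated molecules at ωB97M-V/def2-TZVP//B3LYP-D3(BJ)/def2-SVP in the gas phase was exactly right, which counts as a hit. The products side enters with a reaction energy of -53.3 kcal/mol in electronic energy between the separate, relaxed molecules of the two sides at ωB97M-V/def2-TZVP//B3LYP-D3(BJ)/def2-SVP in the gas phase. On the energy of the whole step, the blind forecast of -48.0 kcal/mol for the reaction energy in electronic energy between the separate, relaxed molecules of the two sides at ωB97M-V/def2-TZVP//B3LYP-D3(BJ)/def2-SVP in the gas phase was 5.3 kcal/mol too high.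

The starting point of the count is the next matter. The two partners form a complex on the way to the saddle point, and from there the same saddle point has a barrier of 18.8 kcal/mol in electronic energy above the complex of the two partners at ωB97M-V/def2-TZVP//B3LYP-D3(BJ)/def2-SVP in the gas phase. At the level of the geometries, counted from the complex of the two partners the barrier in electronic energy at B3LYP-D3(BJ)/def2-SVP in the gas phase is 3.9 kcal/mol higher than counted from the separated molecules. One caution: in a basis of this size each partner borrows the other's basis functions once the two are close, which lowers the complex and the transition state by a few kcal/mol against the separated molecules (basis-set superposition).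

The level of theory remains: keeping the structures of the saddle point and of the minima on both sides as B3LYP-D3(BJ)/def2-SVP gave them, the barrier in electronic energy above the separated molecules in the gas phase is 10.6 kcal/mol at B3LYP-D3(BJ)/def2-SVP, 9.4 kcal/mol at B3LYP-D3(BJ)/6-31G(d), 9.6 kcal/mol at PBE0-D3(BJ)/def2-TZVP, 13.9 kcal/mol at ωB97X-D/def2-SVP and 16.0 kcal/mol at ωB97M-V/def2-TZVP. Each level can be set against that of the geometries. With the other double-zeta basis, in electronic energy in the gas phase, the change from B3LYP-D3(BJ)/def2-SVP to B3LYP-D3(BJ)/6-31G(d)//B3LYP-D3(BJ)/def2-SVP lowers the barrier, counted from the separated molecules, by 1.2 kcal/mol. For the second hybrid functional, in electronic energy in the gas phase, the change from B3LYP-D3(BJ)/def2-SVP to PBE0-D3(BJ)/def2-TZVP//B3LYP-D3(BJ)/def2-SVP lowers the barrier, counted from the separated molecules, by 1.1 kcal/mol. Finally, in electronic energy in the gas phase, the change from B3LYP-D3(BJ)/def2-SVP to ωB97X-D/def2-SVP//B3LYP-D3(BJ)/def2-SVP raises the barrier, counted from the separated molecules, by 3.3 kcal/mol.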